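`[N-:7]=[N+:5]=[O:1].C[C:3](CC#N)=[CH2:2]>>C[C@:3]1(CC#N)[N:7]=[N:5][O:1][CH2:2]1`

`[N-:7]=[N+:5]=[O:1].C[C:3](C1CCCC1)=[CH2:2]>>C[C@:3]1(C2CCCC2)[N:7]=[N:5][O:1][CH2:2]1`

As drawn, from left to right, either reaction is a 1,3-dipolar cycloaddition of nitrous oxide to an alkene.

The single change between the two structures is the group on C3: a cyanomethyl group in the cyanomethyl member, a cyclopentyl group in the cyclopentyl member. Everything else in the drawings is shared. Nitrous oxide is the same three-atom chain in both, with O1 bonded to the central N5 and N5 bonded to the terminal N7; N5 carries a positive formal charge and N7 a negative one. The alkene has its double bond between C2, a bare methylene end, and C3, which also holds a methyl group. Cyanomethyl is a methylene carrying a cyano group, attached to C3 through that methylene. Cyclopentyl is a saturated ring of five carbons, attached to C3 through one ring carbon. In both members the changed group sits directly on a reacting atom, one that gains a bond. Two bonds form in each reaction, O1-C2 and N7-C3, and no bond breaks as drawn. O1-N5 drops to a single bond, and so does C2-C3. N7-N5 is drawn double on both sides. The products are five-membered rings running C3, N7, N5, O1, C2. In each product C3 holds four different groups: the methyl, the changed group, N7 and C2.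

A gap is called only where it is larger than 1.0 kcal/mol; the numbers compared are electronic energies in the gas phase; the zero of both barriers is the separated molecules; the geometries come from B3LYP-D3(BJ)/def2-SVP for both levels.

For the cyanomethyl member the barrier at B3LYP-D3(BJ)/def2-SVP is 25.1 kcal/mol, for the cyclopentyl member it is 23.8 kcal/mol: the two lie 1.3 kcal/mol apart, and the cyclopentyl member has the lower barrier.

At ωB97M-V/def2-TZVP the calculation gives 30.5 kcal/mol for the cyanomethyl member and 29.2 kcal/mol for the cyclopentyl member; the cyclopentyl member's is the lower by 1.3 kcal/mol.

Set against B3LYP-D3(BJ)/def2-SVP, ωB97M-V/def2-TZVP moves the cyanomethyl member's barrier by +5.4 kcal/mol and the cyclopentyl member's by +5.4 kcal/mol: taken as the cyclopentyl member's barrier less the cyanomethyl member's, the gap is -1.3 kcal/mol before the change and after, the same to the tenth.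

Over 214 counted pairs, made of 201 reactions of this class, the same change of level moves a barrier by 5.4 kcal/mol in the median and a pair's gap by 0.4 kcal/mol, sizes without sign; eight of ten gaps move by 0.9 kcal/mol or less; where the gap is called at B3LYP-D3(BJ)/def2-SVP, in 120 pairs, the order holds at ωB97M-V/def2-TZVP in 100, turns in none and is too close to call in 20; the count takes in this pair too.

Where a further pair of the class comes in, take the gap at B3LYP-D3(BJ)/def2-SVP as the estimate of the gap at ωB97M-V/def2-TZVP, usually to within 0.9 kcal/mol; a barrier by itself moves by 5.4 kcal/mol in the median, at least twice as far as a gap (0.4 kcal/mol); what is counted is what the change of level does to a pair's gap, not the error of either level.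

Worked on this pair: a move of 0.0 kcal/mol, within the allowance of 0.9 kcal/mol; the order of the two holds, with the cyclopentyl member the lower at B3LYP-D3(BJ)/def2-SVP as at ωB97M-V/def2-TZVP.

How often such an estimate holds was counted on some computed cases of the class; for further cases it may hold less often.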